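We start with the bonds to be made and broken in this step: `Clc1ccc([N:6]=[N+:3]=[N-:7])cc1.O=[N+]([O-])[CH:8]=[CH2:9]>>O=[N+]([O-])[C@@H:8]1[N:7]=[N:3][N:6](c2ccc(Cl)cc2)[CH2:9]1`. Two bonds form and none breaks. N6-C9 forms, joining the nitrogen that carries the chlorophenyl ring to the methylene end of the alkene. N7-C8 forms, joining the terminal nitrogen of the azide to the carbon that carries the nitro group. C9-C8 drops to a single bond, and so does N3-N6. The product `O=[N+]([O-])[C@H]1CN(c2ccc(Cl)cc2)N=N1` holds a five-membered ring of three nitrogens and two carbons.

The step drawn here, read from left to right, is a 1,3-dipolar cycloaddition of an azide to an alkene.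

Now we want energies for this step. The saddle point and the minima on both sides are optimised at B3LYP-D3(BJ)/def2-SVP, and every other level on our board is a single point on those structures. How high is the barrier on the geometry's own level, what is the reaction energy there, and what does each other level give for the same structures?

The level is B3LYP-D3(BJ)/def2-SVP in the gas phase, the energies are given in electronic energy and a barrier is counted from the separated molecules, unless something else is named. The calculation arrives at a barrier that comes to 10.5 kcal/mol above the separated molecules, in electronic energy at B3LYP-D3(BJ)/def2-SVP in the gas phase. For the whole step we write down a reaction energy of -26.7 kcal/mol between the separate, relaxed molecules of the two sides, in electronic energy at B3LYP-D3(BJ)/def2-SVP in the gas phase.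

We begin the other levels with the one that shares its functional with the geometry's own and has another basis set. The saddle point now carries a barrier that comes to 8.9 kcal/mol above the separated molecules, in electronic energy at B3LYP-D3(BJ)/6-31G(d)//B3LYP-D3(BJ)/def2-SVP in the gas phase. The step as a whole comes out with a reaction energy of -27.8 kcal/mol between the separate, relaxed molecules of the two sides, in electronic energy at B3LYP-D3(BJ)/6-31G(d)//B3LYP-D3(BJ)/def2-SVP in the gas phase. In electronic energy in the gas phase, the change from B3LYP-D3(BJ)/def2-SVP to B3LYP-D3(BJ)/6-31G(d)//B3LYP-D3(BJ)/def2-SVP lowers the barrier, counted from the separated molecules, by 1.6 kcal/mol.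

Now we take a second functional, with two basis sets, and we start with the first of them. What stands on the board for the saddle point? We write a barrier that comes to 14.8 kcal/mol above the separated molecules, in electronic energy at ωB97X-D/6-311+G(d,p)//B3LYP-D3(BJ)/def2-SVP in the gas phase. Beside it goes a reaction energy of -29.6 kcal/mol between the separate, relaxed molecules of the two sides, in electronic energy at ωB97X-D/6-311+G(d,p)//B3LYP-D3(BJ)/def2-SVP in the gas phase. In electronic energy in the gas phase, the change from B3LYP-D3(BJ)/def2-SVP to ωB97X-D/6-311+G(d,p)//B3LYP-D3(BJ)/def2-SVP raises the barrier, counted from the separated molecules, by 4.3 kcal/mol.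

With the second basis set, the calculation has a barrier that comes to 18.0 kcal/mol above the separated molecules, in electronic energy at ωB97X-D/def2-TZVP//B3LYP-D3(BJ)/def2-SVP in the gas phase. The whole step then stands at a reaction energy of -26.7 kcal/mol between the separate, relaxed molecules of the two sides, in electronic energy at ωB97X-D/def2-TZVP//B3LYP-D3(BJ)/def2-SVP in the gas phase. In electronic energy in the gas phase, the change from B3LYP-D3(BJ)/def2-SVP to ωB97X-D/def2-TZVP//B3LYP-D3(BJ)/def2-SVP raises the barrier, counted from the separated molecules, by 7.5 kcal/mol.

The last functional on our board comes with that same basis set. Here the saddle point has a barrier that comes to 15.3 kcal/mol above the separated molecules, in electronic energy at ωB97M-V/def2-TZVP//B3LYP-D3(BJ)/def2-SVP in the gas phase. For the two sides we note a reaction energy of -29.0 kcal/mol between the separate, relaxed molecules of the two sides, in electronic energy at ωB97M-V/def2-TZVP//B3LYP-D3(BJ)/def2-SVP in the gas phase. In electronic energy in the gas phase, the change from B3LYP-D3(BJ)/def2-SVP to ωB97M-V/def2-TZVP//B3LYP-D3(BJ)/def2-SVP raises the barrier, counted from the separated molecules, by 4.8 kcal/mol.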